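`F[C:4]([CH2:3][C@H:2](c1ccccc1)[CH:6]=[CH2:8])=[CH2:7]`

The reactant as drawn carries a phenyl ring on C2 and a fluorine on C4. C2 also holds a vinyl group, made up of C6 and C8, and a methylene carbon, C3, which links it to C4. C4 has a double bond to the terminal methylene carbon C7. Six carbons thus run in a chain, C8, C6, C2, C3, C4, C7, with a double bond at each end. The step as drawn is `F[C:4]([CH2:3][C@H:2](c1ccccc1)[CH:6]=[CH2:8])=[CH2:7]>>F[C:4](=[CH2:3])[CH2:7][CH2:8]/[CH:6]=[CH:2]\c1ccccc1`.

Which bonds change from left to right? C8-C7 forms and joins the two ends of the chain, while C2-C3 breaks. C6-C2 rises to a double bond, which places the phenyl ring on a carbon of the new double bond. C3-C4 rises to a double bond, and the fluorine stays on C4. C8-C6 drops to a single bond, and C4-C7 drops to a single bond. The step drawn here, read from left to right, is a Cope rearrangement.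

Where was the geometry of this step found? The saddle point and the minima on both sides were optimised at B3LYP-D3(BJ)/def2-SVP in gas phase, and at the saddle point the reacting atoms form a ring of six atoms in a boat shape. Every other level here is a single point on those optimised structures. Three questions stay open: how high is the barrier at each level, what is the reaction energy at each level, and how far does each barrier lie from the one at the optimising level?

How high is the barrier? The level is B3LYP-D3(BJ)/def2-SVP in the gas phase, the energies are given in electronic energy and a barrier is counted from the reactant at its lowest located minimum, unless something else is named. The optimised structures themselves give a barrier of 38.9 kcal/mol in electronic energy above the reactant at its lowest located minimum at B3LYP-D3(BJ)/def2-SVP in the gas phase. A single point with another basis set brings a barrier of 38.4 kcal/mol in electronic energy above the reactant at its lowest located minimum at B3LYP-D3(BJ)/6-31G(d)//B3LYP-D3(BJ)/def2-SVP in the gas phase. The next single point brings a barrier of 40.4 kcal/mol in electronic energy above the reactant at its lowest located minimum at PBE0-D3(BJ)/def2-TZVP//B3LYP-D3(BJ)/def2-SVP in the gas phase. The last one brings a barrier of 46.4 kcal/mol in electronic energy above the reactant at its lowest located minimum at ωB97X-D/6-311+G(d,p)//B3LYP-D3(BJ)/def2-SVP in the gas phase.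

What separates the two ends of the step? The optimised structures give a reaction energy that comes to -3.4 kcal/mol in electronic energy between the reactant and the product, each at its lowest located minimum at B3LYP-D3(BJ)/def2-SVP in the gas phase. The first single point has a reaction energy that comes to -3.9 kcal/mol in electronic energy between the reactant and the product, each at its lowest located minimum at B3LYP-D3(BJ)/6-31G(d)//B3LYP-D3(BJ)/def2-SVP in the gas phase. The next has a reaction energy that comes to -2.7 kcal/mol in electronic energy between the reactant and the product, each at its lowest located minimum at PBE0-D3(BJ)/def2-TZVP//B3LYP-D3(BJ)/def2-SVP in the gas phase. The last has a reaction energy that comes to -1.9 kcal/mol in electronic energy between the reactant and the product, each at its lowest located minimum at ωB97X-D/6-311+G(d,p)//B3LYP-D3(BJ)/def2-SVP in the gas phase.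

How far does each barrier lie from the one at the optimising level? For the first single point, from B3LYP-D3(BJ)/def2-SVP to B3LYP-D3(BJ)/6-31G(d)//B3LYP-D3(BJ)/def2-SVP the barrier, counted from the reactant at its lowest located minimum, moves by 0.5 kcal/mol: the two values count as about the same; both barriers are in electronic energy in the gas phase. For the next, from B3LYP-D3(BJ)/def2-SVP to PBE0-D3(BJ)/def2-TZVP//B3LYP-D3(BJ)/def2-SVP the barrier, counted from the reactant at its lowest located minimum, rises by 1.5 kcal/mol; both barriers are in electronic energy in the gas phase. For the last, from B3LYP-D3(BJ)/def2-SVP to ωB97X-D/6-311+G(d,p)//B3LYP-D3(BJ)/def2-SVP the barrier, counted from the reactant at its lowest located minimum, rises by 7.5 kcal/mol; both barriers are in electronic energy in the gas phase.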